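On one ketene, `CC(C)[C:1](C)=[C:3]=O`, C1 carries a methyl group and an isopropyl group and is doubly bonded to C3, the central carbon, which is doubly bonded in turn to its oxygen. On the other, `FC=[C:6]=[O:8]`, C6 is the central carbon, doubly bonded to O8 on one side and on the other to a carbon that bears a fluorine and a hydrogen. The product as drawn is `CC(C)[C@@:1]1(C)/[C:6](=C/F)[O:8][C:3]1=O`. In it C1 still bears the methyl and isopropyl groups and is bonded to C3 and C6; C3 keeps its carbonyl oxygen and is bonded to O8; C6 is bonded to O8 and doubly bonded to the carbon that bears the fluorine. Comparing the two sides, C1-C6 and C3-O8 are the bonds that form, while C1-C3 and C6-O8 each drop to a single bond. The drawn product has a four-membered ring.

As drawn, from left to right, this step is a [2+2] cycloaddition of two ketenes to a 4-alkylidene beta-lactone (the diketene type).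

The forecaster reasoned that the methyl and isopropyl groups would make C1 the nucleophilic end of its ketene. It reasoned that the fluorine would make C6 strongly electrophilic. The path was expected to open with attack of C1 on C6, and O8 would then swing in to close C3-O8. The forecaster pictured a single saddle point with the path running in two stages, and it expected a region of separated charge beyond that saddle point before the ring closed. The transition state should be early, since only one of the two bonds would have substantially formed by then. The forecaster thought that the match of the two ketenes should lower the barrier, but that the quaternary centre at C1 and the new four-membered ring should push it back up.

From here on the account rests on the calculation. Unless something else is named, an energy here is an electronic energy at B3LYP-D3(BJ)/def2-SVP in the gas phase, and a barrier is counted from the complex of the two partners. Charges are IAO charges and bond orders are Wiberg bond orders in the IAO basis.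

The contacts to look at along the path are the two new bonds, C1-C6 and C3-O8, with their lengths, their bond orders and the energy of the system at each point. 1% into the stretch of the path in which the bonds change, the electronic energy at B3LYP-D3(BJ)/def2-SVP in the gas phase stands at 4.2 kcal/mol above the complex of the two partners; C1-C6 is 2.55 Å long (bond order 0.10), C3-O8 is 3.07 Å long (0.02).

The next thing to locate is the energy maximum. Where on the path does it lie? The transition state comes at 55% of the stretch of the path in which the bonds change. How high does that saddle point stand? The calculation gives a 12.2 kcal/mol barrier in electronic energy above the complex of the two partners at B3LYP-D3(BJ)/def2-SVP in the gas phase. Beside it stands a 10.8 kcal/mol barrier in electronic energy above the complex of the two partners at ωB97M-V/def2-TZVP//B3LYP-D3(BJ)/def2-SVP in the gas phase. As for the height, the blind forecast of 17.0 kcal/mol for the barrier in electronic energy above the complex of the two partners at B3LYP-D3(BJ)/def2-SVP in the gas phase came out 4.8 kcal/mol too high. On where the saddle point falls, the blind forecast that the transition state would be early does not hold: judged by how far the bond changes have come, the transition state is central.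

Do C1-C6 and C3-O8 change at one time, or one after the other? C1-C6 reaches half of its change at 32% of the stretch of the path in which the bonds change. C3-O8 reaches half of its change at 78% of that stretch. At the transition state, C3-O8 is less advanced than C1-C6. Regarding the sequence, the blind forecast that C1-C6 would change before C3-O8 along the path holds: along the path C1-C6 changes before C3-O8. The forecast that the path would run in two stages does not hold: along the path the bonds change in one stage.

What does the molecule look like on the far side of the saddle point, where C3-O8 is the bond to read? 75% into the stretch of the path in which the bonds change, the electronic energy at B3LYP-D3(BJ)/def2-SVP in the gas phase stands at 4.3 kcal/mol above the complex of the two partners; C1-C6 is 1.55 Å long (bond order 0.89), C3-O8 is 1.97 Å long (0.46). The point at 75% of that stretch is not the path's end: its energy stands 41.1 kcal/mol above the minimum at the product end of the path. The calculation gives a reaction energy in electronic energy between the minima at the two ends of the path at B3LYP-D3(BJ)/def2-SVP in the gas phase that comes to -36.8 kcal/mol.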